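Let us put the step on the board: `CCC[C:7](C)([CH3:1])[Se@@:3](C)=[O:2]>>CCC[C:7](C)=[CH2:1].C[Se:3][OH:2]`.

H1-O2 is the one bond that forms. H1-C1 breaks, C7-Se3 breaks, C1-C7 rises to a double bond, and Se3-O2 drops to a single bond. Now we read the left side atom by atom. C7 carries a methyl group, a propyl chain, the carbon C1 and the selenium Se3. C1 is a methyl carbon, and H1 is one of its three hydrogens. Se3 carries a methyl group of its own and O2. So the chain C1, C7, Se3, O2 holds all the reacting heavy atoms, and H1 starts at one end of that chain and finishes at the other. On the right we have the alkene `[CH2:1]=[C:7](C)CCC`, with C1 as its methylene end, and `C[Se:3][OH:2]`, where O2 carries the former H1 and is still bonded to Se3.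

As drawn, from left to right, this step is a selenoxide syn elimination.

What does it cost to reach the saddle point between these two sides, and how far does that number differ from level to level? The saddle point and the minima on both sides are optimised at B3LYP-D3(BJ)/def2-SVP, and every other level is a single point on those geometries. Our convention for the board: the setting, unless another is named: electronic energy, B3LYP-D3(BJ)/def2-SVP, the gas phase, with a barrier measured from the reactant at its lowest located minimum.

Three other levels are waiting, and we take them in turn: B3LYP/def2-SVP, then PBE0-D3(BJ)/def2-SVP, then ωB97X-D/def2-SVP. What does each one do to the barrier? To begin with, going from B3LYP-D3(BJ)/def2-SVP to B3LYP/def2-SVP//B3LYP-D3(BJ)/def2-SVP, in electronic energy in the gas phase, moves the barrier, counted from the reactant at its lowest located minimum, by 0.5 kcal/mol: the two values count as about the same. Next on our list, going from B3LYP-D3(BJ)/def2-SVP to PBE0-D3(BJ)/def2-SVP//B3LYP-D3(BJ)/def2-SVP, in electronic energy in the gas phase, raises the barrier, counted from the reactant at its lowest located minimum, by 2.0 kcal/mol. And for the third change of level, going from B3LYP-D3(BJ)/def2-SVP to ωB97X-D/def2-SVP//B3LYP-D3(BJ)/def2-SVP, in electronic energy in the gas phase, raises the barrier, counted from the reactant at its lowest located minimum, by 5.7 kcal/mol.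

Those are shifts, so let us now write the barriers themselves in a column. At the head of the column we put a barrier that comes to 16.7 kcal/mol in electronic energy above the reactant at its lowest located minimum at B3LYP-D3(BJ)/def2-SVP in the gas phase. Under it goes a barrier that comes to 16.2 kcal/mol in electronic energy above the reactant at its lowest located minimum at B3LYP/def2-SVP//B3LYP-D3(BJ)/def2-SVP in the gas phase. The next line holds a barrier that comes to 18.7 kcal/mol in electronic energy above the reactant at its lowest located minimum at PBE0-D3(BJ)/def2-SVP//B3LYP-D3(BJ)/def2-SVP in the gas phase. The column closes with a barrier that comes to 22.4 kcal/mol in electronic energy above the reactant at its lowest located minimum at ωB97X-D/def2-SVP//B3LYP-D3(BJ)/def2-SVP in the gas phase.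

Now we turn to the two ends of the path. On the left we have `CCCC(C)(C)[Se@@](C)=O` alone, on the right two separate molecules, and we ask where the right side stands against the left at each level. We start a second column with a reaction energy of 2.7 kcal/mol in electronic energy between the separate, relaxed molecules of the two sides at B3LYP-D3(BJ)/def2-SVP in the gas phase. Under it we write a reaction energy of -6.1 kcal/mol in electronic energy between the separate, relaxed molecules of the two sides at B3LYP/def2-SVP//B3LYP-D3(BJ)/def2-SVP in the gas phase. The next line carries a reaction energy of 6.2 kcal/mol in electronic energy between the separate, relaxed molecules of the two sides at PBE0-D3(BJ)/def2-SVP//B3LYP-D3(BJ)/def2-SVP in the gas phase. The final line on the board is a reaction energy of 1.8 kcal/mol in electronic energy between the separate, relaxed molecules of the two sides at ωB97X-D/def2-SVP//B3LYP-D3(BJ)/def2-SVP in the gas phase.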